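A: Can you take me through this step, `C/[C:8](=[N:7]\C1CC1)[N-:2][N+:3]#[C:9]C1OCCO1>>C[c:8]1[n:7](C2CC2)[c:9](C2OCCO2)[n:3][n:2]1`?

B: Here is the question to hold on to: how far apart are C9 and N7 when the path crosses its transition state, and how high does that point lie? We start with the drawing. As drawn, from left to right, this step is a ring closure of an N-imidoyl nitrile imine to a 4H-1,2,4-triazole.

Read the reactant along its chain. C9 bears a dioxolane ring, attached through the carbon between the two oxygens, and a triple bond joins C9 to N3. N3 carries a formal positive charge and is bonded to N2, which carries a formal negative charge. A single bond joins N2 to C8, C8 bears a methyl group, and a double bond joins C8 to N7. N7 bears a cyclopropyl group. C9 and N7 stand at the two ends of this chain, so a bond between them closes the ring. The product holds a five-membered ring, with the methyl group, the cyclopropyl group and the dioxolane ring all still in place.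

One bond forms as drawn, C9-N7, and none breaks. To follow the bonds along the path we need a measure: by bond order is meant the Wiberg bond order in the IAO basis, by charge the IAO charge, at B3LYP-D3(BJ)/def2-SVP. What do N2-C8, C8-N7 and C9-N3 do on the way? And how do the charges on the two ends of the new bond stand when the path reaches the transition state?

Now to that saddle point. It has C9-N7 measuring 2.44 Å at the transition state, and the path ends with C9-N7 measuring 1.38 Å at the product end of the path. The same saddle point carries a bond order of 0.21 for C9-N7 at the transition state, and C9-N7 has made 13% of its change in bond order. The neighbouring bonds stand at a bond order of 1.12 for N2-C8, a bond order of 2.16 for C9-N3 and a bond order of 1.72 for C8-N7. The transition state is early. The path has a single stage.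

For the two ends of the new bond, the calculation places -0.03 e on C9 at the reactant end of the path and 0.02 e on C9 at the transition state. For the other end it places -0.36 e on N7 at the reactant end of the path and -0.31 e on N7 at the transition state.

That leaves the height of the saddle point and the place where the step ends. Unless the sentence names something else, read every energy as free energy (harmonic, 1 atm) at ωB97M-V/def2-TZVP on geometries from B3LYP-D3(BJ)/def2-SVP in the gas phase and every barrier as measured from the minimum at the reactant end of the path. The climb comes out as a 6.2 kcal/mol barrier at ωB97M-V/def2-TZVP//B3LYP-D3(BJ)/def2-SVP in the gas phase, in free energy (harmonic, 1 atm), above the minimum at the reactant end of the path. The step ends with a -55.5 kcal/mol reaction energy at ωB97M-V/def2-TZVP//B3LYP-D3(BJ)/def2-SVP in the gas phase, in free energy (harmonic, 1 atm), between the minima at the two ends of the path.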